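`C[N+:7](C)(C)[N-:5][C:9](=[O:8])[c:4]1cccc([N+](=O)[O-])c1`

Which groups sit on the reacting atoms? N7 bears three methyl groups and a formal positive charge. It is bonded to N5, which bears a formal negative charge and one further neighbour, the acyl carbon C9. C9 is doubly bonded to the oxygen O8 and singly bonded to C4, a carbon of a six-membered benzene ring. The two ring neighbours of C4 each carry a hydrogen, and a nitro group stands on the ring meta to C4.

How does the step look with its atoms labelled? The reaction, reactant on the left and products on the right, is `C[N+:7](C)(C)[N-:5][C:9](=[O:8])[c:4]1cccc([N+](=O)[O-])c1>>C[N:7](C)C.O=[N+]([O-])c1ccc[c:4]([N:5]=[C:9]=[O:8])c1`.

As drawn, from left to right, this step is a Curtius-type rearrangement of an N-acyl aminimide, the carbon group passing from the acyl carbon to nitrogen as the tertiary amine leaves.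

Which bonds change between the labelled atoms? N5-N7 breaks, and N7 ends up with its three methyl groups in a separate molecule, trimethylamine. C4-C9 breaks, which takes the ring off the acyl carbon. C4-N5 forms, which puts that ring on the nitrogen that held N7.

What is new in the products? N7 in trimethylamine carries no formal charge, and neither does N5. C9-N5 rises to a double bond. C9 now bears two double bonds, one to N5 and one to O8, and N5 bears the ring at C4: the second product is an aryl isocyanate.

The two barriers are taken from the reactant at its lowest located minimum; one level serves throughout, B3LYP-D3(BJ)/def2-SVP, for geometries and harmonic frequencies too; free energies are for an ideal gas at 1 atm, 298.15 K; in this class one molecule passes through the saddle point. To reach a free energy of activation the electronic barrier is corrected for zero-point energy, for thermal enthalpy and, through minus the temperature times its change, for entropy. A correction of -5.9 kcal/mol leads from this step's barrier of 38.0 kcal/mol in electronic energy to 32.1 kcal/mol in free energy. 33 of this class's steps give a median correction of -5.8 kcal/mol; their middle four fifths span -6.1 kcal/mol to -5.3 kcal/mol; the step told here lies inside that range. The class's lesson for a further step: electronic barrier less 5.8 kcal/mol for the barrier in free energy; a margin of 0.5 kcal/mol covered at least four in five counted steps. Applied here the rule yields 32.2 kcal/mol, the calculation 32.1 kcal/mol; that leaves 0.1 kcal/mol, which is inside the margin.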